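`CC(=O)[C:7]#[N+:6][O-:3].COC[C:8](c1ncco1)=[O:1]`

Trust the drawing for connectivity and for nothing further, and check it atom by atom. C7 is the carbon of a nitrile oxide: it is triple-bonded to N6, N6 carries a formal positive charge, and O3 on N6 carries a formal negative charge. An acetyl group sits on C7. The other molecule is a ketone. Its carbonyl carbon C8 is double-bonded to O1 and carries two groups: a methoxymethyl group and an oxazole ring, joined through the ring carbon that stands between the ring nitrogen and the ring oxygen. There are two carbonyl groups in play, then, one in the acetyl group and one at C8. Which of them reacts? The drawing settles that: O1 is the oxygen of the ketone at C8.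

The whole change, as drawn: `CC(=O)[C:7]#[N+:6][O-:3].COC[C:8](c1ncco1)=[O:1]>>COC[C@@:8]1(c2ncco2)[O:3][N:6]=[C:7](C(C)=O)[O:1]1`

The step drawn here, read from left to right, is a 1,3-dipolar cycloaddition of a nitrile oxide to a carbonyl group.

Check the bookkeeping. Two bonds form, C7-O1 and O3-C8. The drawn product holds a ring of five atoms, in which C8 stands between O1 and O3, and C7 stands between O1 and N6. O1-C8 drops to a single bond, C7-N6 is drawn double on the right, and the formal charges on N6 and O3 are gone. C8 keeps the methoxymethyl group and the oxazole ring, and C7 keeps the acetyl group.

Distances and energies lie outside what a drawing can give, so the calculation must supply them. What follows is electronic energy at B3LYP-D3(BJ)/def2-SVP in the gas phase, with each barrier counted from the complex of the two partners, wherever nothing else is named. Likewise, the bond orders are of Wiberg's kind, in the IAO basis.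

How far apart do C7 and O1 stand, and O3 and C8? At 1% of the stretch of the path in which the bonds change, the electronic energy at B3LYP-D3(BJ)/def2-SVP in the gas phase is 8.3 kcal/mol above the complex of the two partners, with C7-O1 at 2.37 Å (bond order 0.05), O3-C8 at 2.52 Å (0.06).

Where, then, does the transition state lie? 39% of the stretch of the path in which the bonds change lies before the transition state.

And how high does it stand? The saddle point carries a barrier that comes to 16.6 kcal/mol above the complex of the two partners, in electronic energy at B3LYP-D3(BJ)/def2-SVP in the gas phase. Right beside it stands a barrier that comes to 17.7 kcal/mol above the complex of the two partners, in electronic energy at ωB97M-V/def2-TZVP//B3LYP-D3(BJ)/def2-SVP in the gas phase.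

A place on the stretch is one measure; what do the bond orders of the two forming bonds say? The two forming bonds have made 30% of their change in bond order at the transition state, on average: by that measure (under 40% early, over 60% late) it is early; where it lies on the way, in per cent of the stretch, is another measure. The path has a single stage.

Past the transition state, where do C7-O1 and O3-C8 stand? At 74% of the stretch of the path in which the bonds change, the electronic energy at B3LYP-D3(BJ)/def2-SVP in the gas phase is 1.4 kcal/mol above the complex of the two partners, with C7-O1 at 1.48 Å (bond order 0.87), O3-C8 at 1.89 Å (0.57). The path goes on beyond the point at 74% of that stretch: the energy there is still 19.5 kcal/mol above the minimum at the product end of the path. The step carries a -18.1 kcal/mol reaction energy between the minima at the two ends of the path, in electronic energy at B3LYP-D3(BJ)/def2-SVP in the gas phase. This step's reaction energy is better taken from ωB97M-V/def2-TZVP, which on the same geometries gives -29.1 kcal/mol.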